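Let us start with what you can read off the drawing. Which groups sit at the reacting atoms of `C[C:4](=O)[O:2]/[CH:1]=[N:9]/c1ccccc1`? O2 carries an acetyl group through its carbonyl carbon C4, and that carbon also bears a methyl group and a doubly bonded oxygen with no label. O2 is also joined to C1, which has one hydrogen and a double bond to N9. N9 bears a phenyl ring and, apart from C1, nothing else. So C4, O2, C1 and N9 make an open chain, with the acetyl carbon at one end and the nitrogen at the other.

The whole step, as drawn, runs `C[C:4](=O)[O:2]/[CH:1]=[N:9]/c1ccccc1>>C[C:4](=O)[N:9](c1ccccc1)[CH:1]=[O:2]`. The step drawn here, read from left to right, is a Mumm rearrangement.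

What has to change? No atom enters or leaves, so reactant and product are isomers. Look at the two ends of the chain. N9-C4 forms, joining the nitrogen to the acetyl carbon. O2-C4 breaks, and the acetyl group parts from its oxygen. And in the middle of the chain? C1-O2 rises to a double bond, and C1-N9 drops to a single bond.

What do you have at the end? You have `C[C:4](=O)[N:9]([CH:1]=[O:2])c1ccccc1`, an imide. N9 now bears three carbon groups: the phenyl ring, the acetyl group and a formyl group, which is C1 with its hydrogen and with O2 as its carbonyl oxygen.

Electronic energies in the gas phase, barriers from the reactant at its lowest located minimum; both levels on geometries from B3LYP-D3(BJ)/def2-SVP. This step's barrier is 23.2 kcal/mol at M06-2X/def2-TZVP and 20.5 kcal/mol at ωB97M-V/def2-TZVP: it moves by -2.7 kcal/mol. Its class, 110 steps computed alike, has a median of -2.6 kcal/mol for that change, with eight of ten from -2.9 kcal/mol to -2.1 kcal/mol: this step lies inside that span. A next step of this class computed alike: its barrier at M06-2X/def2-TZVP plus the class's median, give or take 0.5 kcal/mol, is what to expect at ωB97M-V/def2-TZVP: it held in eight of ten or more of these steps. For this step the sum is 20.6 kcal/mol and the barrier at ωB97M-V/def2-TZVP 20.5 kcal/mol: 0.1 kcal/mol apart, within the allowance; taken as it is, the barrier at M06-2X/def2-TZVP misses that at ωB97M-V/def2-TZVP by 2.7 kcal/mol; this step is one of the 110 steps counted.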